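Here is the step, `C[S@@:9](=[O:5])[C:4](C)(C)[CH2:3]C(F)F>>C[S:9][OH:5].C[C:4](C)=[CH:3]C(F)F`: how high is its barrier, and what should I allow for on a next step of its kind?

Start with the groups at the reacting atoms. The reactant is a sulfoxide and S9, its stereocentre, bears a methyl group and O5, drawn with a double bond. C4, bonded to S9, carries two methyl groups. C3, its neighbour, is a methylene carbon with H3, a second hydrogen and a difluoromethyl group. The step drawn here, read from left to right, is a sulfoxide syn elimination. Three drawn bonds change at these atoms. C3-H3 breaks and H3-O5 forms, handing H3 from carbon to oxygen. C4-S9 also breaks, and the one molecule becomes two. C3-C4 rises to a double bond. One product is an alkene: C4 keeps its two methyl groups and C3 now bears a single hydrogen beside the difluoromethyl group. The other is a sulfenic acid, whose sulfur has a single bond to O5, and O5 now bears the former H3.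

Counted from the reactant at its lowest located minimum: electronic energies, gas phase, geometries from B3LYP-D3(BJ)/def2-SVP throughout. The barrier of this step: 19.5 kcal/mol at B3LYP-D3(BJ)/def2-SVP; 31.5 kcal/mol at ωB97M-V/def2-TZVP; the move, +12.0 kcal/mol. Of its class 121 steps are computed alike: for them that move has a median of +12.1 kcal/mol, and eight of ten lie between +10.0 kcal/mol and +14.5 kcal/mol: this step lies inside that span. For a next step computed alike, put the ωB97M-V/def2-TZVP barrier at the B3LYP-D3(BJ)/def2-SVP barrier plus the class's median, allowance 2.4 kcal/mol: of the steps counted, eight of ten or more bear that out. If nothing is added, this step's barrier at B3LYP-D3(BJ)/def2-SVP is 12.0 kcal/mol off the one at ωB97M-V/def2-TZVP; the sum comes to 31.6 kcal/mol with the median, 0.1 kcal/mol away: within the allowance. This step is not among the 121 steps counted.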